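`[CH2:1]=[CH:6][CH:9]=[CH2:8].CN(C)C(=O)C[CH:5]=[O:7]`

As drawn, each aldehyde reacts through C5 and O7, and C5 carries a hydrogen and a methylene group. The varied group hangs on that methylene, one atom removed from C5. It is a dimethylcarbamoyl group in `CN(C)C(=O)C[CH:5]=[O:7]` and a 3,5-difluorophenyl group in `Fc1cc(F)cc(C[CH:5]=[O:7])c1`. The partner in both members is `[CH2:1]=[CH:6][CH:9]=[CH2:8]`.

What happens to these atoms? For the dimethylcarbamoyl member the reaction is drawn as `[CH2:1]=[CH:6][CH:9]=[CH2:8].CN(C)C(=O)C[CH:5]=[O:7]>>CN(C)C(=O)C[C@@H:5]1[CH2:1][CH:6]=[CH:9][CH2:8][O:7]1`. C1-C5 forms and C8-O7 forms, closing a ring of six atoms. C5-O7 drops to a single bond, C6-C9 rises to a double bond, and C1-C6 and C9-C8 drop to single bonds.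

What should the change do to the barrier? The forecaster reasoned that the barrier would fall as the aldehyde carbonyl grew more electrophilic. The forecaster thought the amide carbonyl would pull electron density from the aldehyde through the saturated link. It reasoned that the fluorines would act through a ring and then a methylene, and that the pull felt at C5 would be weaker. The forecaster expected the dimethylcarbamoyl aldehyde to have the lower barrier and guessed a size for the gap.

Unless the sentence names something else, read every energy as electronic energy at ωB97M-V/def2-TZVP on geometries from B3LYP-D3(BJ)/def2-SVP in the gas phase and every barrier as measured from the separated molecules. The blind forecast that the dimethylcarbamoyl member would have the lower barrier does not hold: the barrier in electronic energy above the separated molecules at ωB97M-V/def2-TZVP//B3LYP-D3(BJ)/def2-SVP in the gas phase for the dimethylcarbamoyl member, 25.0 kcal/mol, is higher than that for the 3,5-difluorophenyl member, 23.6 kcal/mol. On the size of the gap, the blind forecast of 1.5 kcal/mol for the gap by which the dimethylcarbamoyl member would lie below the other, both barriers taken in electronic energy above the separated molecules at ωB97M-V/def2-TZVP//B3LYP-D3(BJ)/def2-SVP in the gas phase, came out 2.9 kcal/mol too large.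

How do the two barriers stand in the calculation? Counting across the pair, the barrier in electronic energy above the separated molecules at ωB97M-V/def2-TZVP//B3LYP-D3(BJ)/def2-SVP in the gas phase of the 3,5-difluorophenyl member lies 1.4 kcal/mol below that of the dimethylcarbamoyl member.

What do the transition states look like? In each member the reacting atoms form a ring of six atoms, and the shape is endo. For the bonds and atoms in that ring, the charges are IAO charges and the bond orders are of Wiberg's kind, in the IAO basis, at B3LYP-D3(BJ)/def2-SVP. The varied group hangs from the methylene on C5. The bond to ask about is C1-C5, then C8-O7, then the charges on the four atoms that gain a bond. Placed side by side, the two members are about the same in the C1-C5 distance, the C8-O7 distance, the charge on C1, the charge on C8, the charge on C5 and the charge on O7, all at the transition state.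

Where along the path does each saddle point stand? The transition state is central in both members.

Where does the step end? The two products are `CN(C)C(=O)C[C@@H]1CC=CCO1` and `Fc1cc(F)cc(C[C@H]2CC=CCO2)c1`. The reaction energy in electronic energy between the separate, relaxed molecules of the two sides at ωB97M-V/def2-TZVP//B3LYP-D3(BJ)/def2-SVP in the gas phase for the 3,5-difluorophenyl member, -29.3 kcal/mol, is lower than that for the dimethylcarbamoyl member, -28.2 kcal/mol.

What of the barriers at the method of the geometries? There, the barrier in electronic energy above the separated molecules at B3LYP-D3(BJ)/def2-SVP in the gas phase for the 3,5-difluorophenyl member, 17.2 kcal/mol, is lower than that for the dimethylcarbamoyl member, 19.7 kcal/mol.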